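`Br[C:9]#[N+:6][O-:8].O=C1C=CC(=O)[CH:7]=[C:5]1F`

Does swapping the fluoro group on C5 for a chloro group change how `[O-][N+]#CBr` adds across this ring?

Let us begin with that one change. The fluoro member has `O=C1C=CC(=O)[C:5](F)=[CH:7]1` as its ring partner and the chloro member has `O=C1C=CC(=O)[C:5](Cl)=[CH:7]1`; the other reactant is the same in both, and everything else in the ring is the same too. Now look at where C5 sits in the labelled reaction, here for the fluoro member: `Br[C:9]#[N+:6][O-:8].O=C1C=CC(=O)[CH:7]=[C:5]1F>>O=C1C=CC(=O)[C@@H:7]2[O:8][N:6]=[C:9](Br)[C@:5]12F`.

C5 is an atom of the six-membered ring, joined by the double bond to C7, and each of these two carbons is also joined to a carbonyl carbon. C9 of the incoming molecule is bonded to N6, and N6 to O8. The new bond C9-C5 forms at C5, the new bond O8-C7 forms at C7, and C5-C7 drops to a single bond. C9-N6 is drawn triple in the reactant and double in the product. A new ring of five atoms closes through C9, N6, O8, C7 and C5. In the product C5 has four single bonds: to its group, to C7, to C9 and to a carbonyl carbon. The varied group therefore stands directly on an atom that gains a bond, and one atom away from the other atom that gains a bond.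

That leaves several open questions. What does the change do to the barrier? How far has C9-C5, the bond at the changed atom, come at the transition state? What about O8-C7 on the neighbouring atom? Where does each member end?

Take the barrier now. Unless something else is named, an energy here is an electronic energy at ωB97M-V/def2-TZVP on geometries from B3LYP-D3(BJ)/def2-SVP in the gas phase, and a barrier is counted from the separated molecules. In the calculation, from the chloro member to the fluoro member the barrier in electronic energy above the separated molecules at ωB97M-V/def2-TZVP//B3LYP-D3(BJ)/def2-SVP in the gas phase goes up by 1.2 kcal/mol, from 10.0 kcal/mol to 11.2 kcal/mol.

Next, look at each member's transition state, where the reacting atoms form a ring of five atoms. To follow the bonds we need a measure, and bond orders are Wiberg bond orders in the IAO basis, at B3LYP-D3(BJ)/def2-SVP. On the position along the path, the transition state is early in both members. Take C9-C5, then O8-C7, and then ask how evenly the two move: the two members are about the same in the mean share of their change in bond order that the two forming bonds have made, the share of its change in bond order that C9-C5 has made, the share of its change in bond order that O8-C7 has made and the synchronicity, all at the transition state.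

Where does the step end, with the new ring closed in each member? The computed result is that the reaction energy in electronic energy between the separate, relaxed molecules of the two sides at ωB97M-V/def2-TZVP//B3LYP-D3(BJ)/def2-SVP in the gas phase for the chloro member, -43.5 kcal/mol, and that for the fluoro member, -43.9 kcal/mol, are about the same.

One further comparison of the barriers remains: the barrier in electronic energy above the separated molecules at B3LYP-D3(BJ)/def2-SVP in the gas phase for the chloro member, 5.2 kcal/mol, is lower than that for the fluoro member, 6.4 kcal/mol.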